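`C[C@H:6]1[C:2](=[O:9])[CH2:8][CH:1]=[C:5]1Cc1ccccc1>>C/[CH:6]=[C:5](/Cc1ccccc1)[CH:1]=[CH2:8].[C-:2]#[O+:9]`

`C[C@@H:6]1[C:2](=[O:9])[CH2:8][CH:1]=[C:5]1c1ccccc1F>>C/[CH:6]=[C:5](/c1ccccc1F)[CH:1]=[CH2:8].[C-:2]#[O+:9]`

One class holds both reactions shown: taken from left to right as drawn, either one is a cheletropic loss of carbon monoxide from a cyclic ketone to a diene.

One group is swapped between the two: the benzyl member has a benzyl group on C5, and the 2-fluorophenyl member has a 2-fluorophenyl group there. Worth keeping straight: benzyl is joined to C5 through its methylene carbon, 2-fluorophenyl through a ring carbon with fluorine on the neighbouring ring position. Left-hand side, either member: one molecule, a five-membered ring of C6, C2, C8, C1 and C5, with C2 as a ketone carbon bearing O9 and a double bond between C5 and C1. Right-hand side, either member: two molecules, an open-chain diene and carbon monoxide, the latter made of C2 and O9. C6-C2 breaks and C8-C2 breaks, so the ring is open and C2 has left the carbon chain. C6-C5 rises to a double bond, C1-C8 rises to a double bond, and C5-C1 drops to a single bond. C2-O9 is double on the left-hand side and triple on the right-hand side. The changed group sits on C5 on both sides, directly on an atom whose bonds change: C5 is an end of C6-C5 and of C5-C1, and it is next to C6, an end of C6-C2. In the diene, C5 is an inner carbon, between C6 and C1.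

Right-hand side less left-hand side, taken between the separate, relaxed molecules of the two sides: that is either member's reaction energy; the four numbers rest on the structures optimised in the gas phase; the level B3LYP-D3(BJ)/def2-SVP and electronic energy are common to the four reaction energies; which member has the lower, that is the more negative, reaction energy is said only for differences above 1.0 kcal/mol.

The benzyl member has a reaction energy of 30.8 kcal/mol in the gas phase, the 2-fluorophenyl member one of 32.5 kcal/mol: a difference of 1.7 kcal/mol, and the benzyl member lies lower.

Taken in a conductor-like polarizable continuum model of toluene, the reaction energy is 31.7 kcal/mol in the benzyl member's case and 33.5 kcal/mol in the 2-fluorophenyl member's, so that the benzyl member lies 1.8 kcal/mol lower.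

The 2-fluorophenyl member's reaction energy less the benzyl member's equals the energy of an exchange on paper, in which the 2-fluorophenyl member's reaction runs forwards and the benzyl member's backwards.

The benzyl member's reaction energy shifts by +0.9 kcal/mol between the gas phase and the conductor-like model of toluene; the 2-fluorophenyl member's shifts by +1.0 kcal/mol: the difference goes from +1.7 kcal/mol to +1.8 kcal/mol, a change of 0.1 kcal/mol.

For 320 pairs from 264 reactions of the class, a reaction energy shifts by 1.3 kcal/mol in the median, a difference by 0.2 kcal/mol (sizes only); eight in ten differences change by 0.4 kcal/mol at most; of 192 pairs with a lower member in the gas phase, that member is still the lower in the conductor-like model of toluene in 178, the other one in none, and the call is too close in 14; this pair was itself counted.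

Looking ahead to the next pair of this class, take the difference as it stands in the gas phase and use that value in the conductor-like model of toluene: eight pairs out of ten stay within 0.4 kcal/mol; in 178 of the 192 ranked pairs the lower member stays the same; the 0.2 kcal/mol of a difference compares with 1.3 kcal/mol for a reaction energy on its own: at least double; what is measured is the change of medium, not the error of the continuum model.

In this pair the difference changes by 0.1 kcal/mol, within the rule's 0.4 kcal/mol; the ranking is the same both times: the benzyl member lies lower in the gas phase and in the conductor-like model of toluene.

How often such an estimate holds was counted on some computed cases of the class; for further cases it may hold less often.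

The gas-phase reaction energies are better taken from ωB97M-V/def2-TZVP, which on the same geometries gives +26.6 kcal/mol for the benzyl member and +27.3 kcal/mol for the 2-fluorophenyl member. By those values the two reaction energies are too close to rank. In toluene, by the same solvent shifts as above, they become +27.5 kcal/mol for the benzyl member and +28.3 kcal/mol for the 2-fluorophenyl member, so there the two reaction energies are too close to rank.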